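`c1ccc(C[C:5][F:6])nc1.CC[SiH3:2]`

Three bonds have to change in this step. C5-Si2 forms, C5-H2 forms, and Si2-H2 breaks. Each of the three atoms C5, Si2 and H2 stands in two of these bonds.

The reaction as drawn is `c1ccc(C[C:5][F:6])nc1.CC[SiH3:2]>>CC[SiH2:2][C@@H:5](Cc1ccccn1)[F:6]`. On the left, C5 carries two bonds: one to F6 and one to a methylene group. That methylene group links C5 to the ring carbon next to the nitrogen of a pyridine ring, a ring of six atoms. The second partner carries an ethyl group on Si2, along with three hydrogens, and H2 is one of these three. On the right, the two partners have become one molecule, joined through Si2 and C5. C5 now carries four bonds: to F6, to the methylene group, to the former H2 and to Si2, and it is drawn as a stereocentre. Si2 keeps its ethyl group and its other two hydrogens. The ring and the methylene group are drawn alike on both sides.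

As drawn, from left to right, this step is an insertion of a singlet carbene into the Si-H bond of a hydrosilane.

Three things stay open: where the transition state lies on the path, how high it stands, and how far the three bonds have come there.

To begin with the terms, energies are given in electronic energy at B3LYP-D3(BJ)/def2-SVP in the gas phase and a barrier is counted from the complex of the two partners, unless something else is named. Further, by bond order is meant the Wiberg bond order in the IAO basis, by charge the IAO charge.

Along the path, the atoms to watch are C5, Si2 and H2: at 3% of the stretch of the path in which the bonds change, the electronic energy at B3LYP-D3(BJ)/def2-SVP in the gas phase is 0.6 kcal/mol above the complex of the two partners, with C5-Si2 at 2.83 Å (bond order 0.11), C5-H2 at 2.28 Å (0.06), Si2-H2 at 1.50 Å (0.88).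

Where, then, does the transition state lie? The transition state lies at 36% of the stretch of the path in which the bonds change. The path runs in two stages through a single transition state, with no minimum between them.

How high does it stand? The calculation gives a 1.3 kcal/mol barrier at B3LYP-D3(BJ)/def2-SVP in the gas phase, in electronic energy, above the complex of the two partners. Beside it stands a 2.3 kcal/mol barrier at ωB97M-V/def2-TZVP//B3LYP-D3(BJ)/def2-SVP in the gas phase, in electronic energy, above the complex of the two partners.

How far have C5-Si2, C5-H2 and Si2-H2 come at that point? Early or late is judged here by the bond orders: on average the three forming and breaking bonds have come 19% of their way at the transition state (early under 40%, late over 60%), which makes it early; the place on the way, in per cent of the stretch, is a second measure.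

H2 is drawn on Si2 on the left and on C5 on the right. What do C5-Si2, C5-H2 and Si2-H2 look like beyond the transition state? At 73% of the stretch of the path in which the bonds change, the electronic energy at B3LYP-D3(BJ)/def2-SVP in the gas phase is 9.3 kcal/mol below the complex of the two partners, with C5-Si2 at 2.13 Å (bond order 0.61), C5-H2 at 1.34 Å (0.67), Si2-H2 at 1.73 Å (0.27). The path goes on beyond the point at 73% of that stretch: the energy there is still 70.2 kcal/mol above the minimum at the product end of the path. The step as a whole has a -79.5 kcal/mol reaction energy at B3LYP-D3(BJ)/def2-SVP in the gas phase, in electronic energy, between the minima at the two ends of the path.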